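Here is a step I am stuck on, `COC(OC)[C@@H:3]1[CH:9]=[CH:5][CH2:1][CH:6]=[CH:8]1>>COC(OC)[c:3]1[cH:9][cH:5][cH:1][cH:6][cH:8]1.[H][H]`: what happens in it, and how high is its barrier?

Start with what stands on the ring. C3 carries H3 and the dimethoxymethyl group, a carbon that bears two methoxy groups and one hydrogen of its own. C9 and C8 are the ring neighbours of C3, and each of them carries one hydrogen and is doubly bonded onward, C9 to C5 and C8 to C6. C1 lies across the ring from C3: C9 and C5 stand between them on one side, C8 and C6 on the other. C1 carries no substituent, only H1 and a second hydrogen, so it is a plain methylene group. The reactant ring has six members and two double bonds, which makes it a cyclohexadiene. C3 and C1 are its two saturated carbons.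

Now set the two sides next to each other. The product ring is a benzene ring that still bears the dimethoxymethyl group on C3, and the second product is a hydrogen molecule made of H3 and H1. The two departing hydrogens come from the two saturated carbons, one from each. So H3-C3 breaks, C1-H1 breaks, and the new bond H3-H1 forms. Inside the ring, C3-C9, C3-C8, C5-C1 and C1-C6 gain double-bond character, while C9-C5 and C6-C8, drawn double in the reactant, become ring bonds of the benzene. C3 ends with the dimethoxymethyl group as its sole substituent, C1 ends with one hydrogen, and C9, C5, C6 and C8 each keep the one hydrogen they had. The ring stays closed, and the dimethoxymethyl group keeps all its bonds as drawn. The question left is the height of the barrier.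

Energies are electronic, at B3LYP-D3(BJ)/def2-SVP; the barrier is counted from the minimum at the reactant end of the path; each number in a solvent rests on single points at the gas-phase geometries and is set against the gas phase; 0.5 kcal/mol or less counts as about the same. For the removal of H3 and H1 from the ring, the calculation finds a barrier of 45.2 kcal/mol in the gas phase. With the conductor-like model, acetonitrile lowers the barrier by 0.1 kcal/mol; toluene lowers it by 0.1 kcal/mol: both count as about the same as in the gas phase. With SMD, acetonitrile raises the barrier by 0.1 kcal/mol; toluene raises it by 0.2 kcal/mol: both count as about the same as in the gas phase. Which of the two continuum models is used, the conductor-like one or SMD, moves the barrier by no more than 0.5 kcal/mol for either solvent. Charges are IAO charges. The named atoms are the six ring carbons together with H3 and H1: at them H3-C3 and C1-H1 break, H3-H1 forms, and the six ring bonds C3-C9, C3-C8, C5-C1, C1-C6, C9-C5 and C6-C8 change their order. Signs aside, the named atoms bear 0.34 e less charge at the transition state than at the reactant end of the path. Take 100 steps computed alike whose named atoms bear over 0.10 e less charge, signs aside, at the transition state: acetonitrile in the conductor-like model lowers the barrier in 31 of them, leaves it about the same in 36 and raises it in 33; this step is among the 36 with about the same barrier; in SMD acetonitrile leaves this step's barrier about the same.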